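Read the drawing for what sits at the reacting atoms: `COc1ccc(/[CH:5]=[CH:2]/[CH2:9][SiH3:6])cc1>>COc1ccc([C@H:5]([CH:2]=[CH2:9])[SiH3:6])cc1`. The step drawn here, read from left to right, is a 1,3-silyl shift of an allylsilane. On the left, the chain holds three labelled carbons, C5, C2 and C9, and one labelled silicon, Si6. C5 bears one hydrogen and is joined directly to a benzene ring, and that ring carries a methoxy group para to the chain. C5 is double-bonded to C2, and the double bond is drawn trans. C2 bears one hydrogen and no other group beyond its two carbon neighbours. C9 is a methylene carbon that links C2 to Si6. Si6 carries three hydrogens, and C9 is its one carbon neighbour. The silicon therefore has no alkyl or aryl group of its own, and the methoxy group stands well away from all four labelled atoms, on the far side of the benzene ring.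

Four bonds change in this step. Si6-C9 breaks and Si6-C5 forms. C9-C2 rises to a double bond, and C2-C5 drops to a single bond. The product has a new Si6-C5 bond and a terminal vinyl group made of C2 and C9. C5 now bears the silyl group, the benzene ring, C2 and one hydrogen, and it is drawn as a stereocentre of one defined configuration. C9 now bears two hydrogens and no silicon.

Barriers from the reactant at its lowest located minimum, in electronic energy, in the gas phase, on geometries optimised at B3LYP-D3(BJ)/def2-SVP. -2.2 kcal/mol: by so much this step's barrier moves from B3LYP/def2-SVP, 51.0 kcal/mol, to B3LYP-D3(BJ)/def2-SVP, 48.8 kcal/mol. For that change the class's median is -1.6 kcal/mol over 138 steps computed alike; eight of ten lie between -2.6 kcal/mol and -0.4 kcal/mol; this step lies inside that span. Add the class's median to a barrier at B3LYP/def2-SVP: in eight of ten or more of these steps the sum lay within 1.2 kcal/mol of the barrier at B3LYP-D3(BJ)/def2-SVP; on a next step of the class allow for as much. On this step itself 51.0 kcal/mol with the median added gives 49.4 kcal/mol, 0.6 kcal/mol from the 48.8 kcal/mol at B3LYP-D3(BJ)/def2-SVP: within that allowance; without the median added the miss is 2.2 kcal/mol; this step is itself among the 138 steps counted.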